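What stands on the reacting atoms of the two partners? In the azomethine ylide `CC(C)/[CH:3]=[N+:8](/C)[CH2-:4]`, C3 carries an isopropyl group and one hydrogen, while C4 carries two hydrogens and nothing else. N8 lies between them and bears a methyl group. As drawn, C3 is double-bonded to N8, N8 has the positive formal charge and C4 the negative one. In the alkyne `Br[C:6]#[CH:7]`, C6 carries a bromine and C7 a hydrogen, and the two carbons share a triple bond.

Which bonds can form? Each end of the ylide can meet each alkyne carbon, and the two ways of pairing them make the two paths. On the substituted carbon at unsubstituted carbon path, `CC(C)/[CH:3]=[N+:8](/C)[CH2-:4].Br[C:6]#[CH:7]>>CC(C)[C@@H:3]1[N:8](C)[CH2:4][C:6](Br)=[CH:7]1`, C3-C7 and C4-C6 form. On the substituted carbon at substituted carbon path, `CC(C)/[CH:3]=[N+:8](/C)[CH2-:4].Br[C:6]#[CH:7]>>CC(C)[C@@H:3]1[N:8](C)[CH2:4][CH:7]=[C:6]1Br`, C3-C6 and C4-C7 form. Two bonds form on each path, and on each C3-N8 drops to a single bond. Both products hold a five-membered ring of C3, N8, C4 and the two alkyne carbons, and the triple bond of the alkyne becomes the double bond of that ring. The products differ in the place of the bromine. In `CC(C)[C@H:3]1[CH:7]=[C:6](Br)[CH2:4][N:8]1C` its carbon C6 is bonded to C4, and in `CC(C)[C@H:3]1[C:6](Br)=[CH:7][CH2:4][N:8]1C` its carbon C6 is bonded to C3, the ring carbon with the isopropyl group.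

Which pairing should come with the lower barrier? From the structures one would look first at the two large groups. The forecaster reasoned that bromine set against the isopropyl group across one forming bond would be the worst arrangement available. Pairing C3 with C7 and C4 with C6 would let each group face a carbon with only hydrogen on it. The forecaster judged that the bromine-bearing C6 would be the more electrophilic alkyne carbon. It thought that the methylene end C4 would be the less encumbered partner for that carbon. The forecaster expected that the substituted carbon at unsubstituted carbon path would have the lower barrier.

Unless the sentence names something else, read every energy as electronic energy at ωB97M-V/def2-TZVP on geometries from B3LYP-D3(BJ)/def2-SVP in the gas phase and every barrier as measured from the separated molecules. The blind forecast that the substituted carbon at unsubstituted carbon path would have the lower barrier does not hold: the barrier in electronic energy above the separated molecules at ωB97M-V/def2-TZVP//B3LYP-D3(BJ)/def2-SVP in the gas phase on the substituted carbon at substituted carbon path, -1.0 kcal/mol, and that on the substituted carbon at unsubstituted carbon path, -1.3 kcal/mol, are about the same.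

How far have the new bonds come at each transition state? By bond order is meant the Wiberg bond order in the IAO basis, by charge the IAO charge, at B3LYP-D3(BJ)/def2-SVP. Take the pairing of C3 with C7 to begin with: C3-C7 has covered 11% of the way to its product bond order at the transition state of the substituted carbon at unsubstituted carbon path, and C4-C6 has covered 13% of the way to its product bond order. At the transition state of the substituted carbon at unsubstituted carbon path, C4-C6 and C3-C7 are about equally far along. The other pairing joins C3 to C6: C3-C6 has covered 14% of the way to its product bond order at the transition state of the substituted carbon at substituted carbon path, and C4-C7 has covered 14% of the way to its product bond order. C3-C6 and C4-C7 are about equally far along at the transition state of the substituted carbon at substituted carbon path. In each structure the reacting atoms form a ring of five atoms. The transition state is early in both paths.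

How far apart do the two barriers lie? The barrier in electronic energy above the separated molecules at ωB97M-V/def2-TZVP//B3LYP-D3(BJ)/def2-SVP in the gas phase of the substituted carbon at unsubstituted carbon path and that of the substituted carbon at substituted carbon path lie 0.3 kcal/mol apart, which counts as about the same. The substituted carbon at unsubstituted carbon path and the substituted carbon at substituted carbon path lie too close to name a winner.

What charges do the reacting carbons carry at these two saddle points? For the ylide ends, the two paths are about the same in the charge on C3 and the charge on C4, all at the transition state. The alkyne carbons are the atoms that change partners between the paths. With C3 meeting C7, the structure has a charge of -0.26 e on C7 at the transition state of the substituted carbon at unsubstituted carbon path and a charge of -0.20 e on C6. With C3 meeting C6, it has a charge of -0.25 e on C7 at the transition state of the substituted carbon at substituted carbon path and a charge of -0.21 e on C6.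

And the two products, with the bromine in its two places? The reaction energy in electronic energy between the separate, relaxed molecules of the two sides at ωB97M-V/def2-TZVP//B3LYP-D3(BJ)/def2-SVP in the gas phase on the substituted carbon at unsubstituted carbon path, -94.9 kcal/mol, is lower than that on the substituted carbon at substituted carbon path, -93.8 kcal/mol.

One pair of barriers remains: the barrier in electronic energy above the separated molecules at B3LYP-D3(BJ)/def2-SVP in the gas phase on the substituted carbon at substituted carbon path, -3.8 kcal/mol, and that on the substituted carbon at unsubstituted carbon path, -3.7 kcal/mol, are about the same.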